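The forecaster thought first of a loss of molecular hydrogen across four carbon atoms of `CC1=CCOC1`. The drawn structures show what has to change. The reactant is a five-membered ring with one oxygen atom, and `C1O[CH2:1][CH:5]=[C:3]1[CH3:8]` gives the labels. C1 is the ring carbon next to the oxygen and bears H1. C8 is the methyl carbon on C3 and bears H8. Between the two termini stands the double bond C3-C5. In the products, `[CH2:8]=[C:3]1[CH:5]=[CH:1]OC1` and `[H][H]`, C8-H8 breaks, C1-H1 breaks and H8-H1 forms. C8-C3 rises to a double bond, C3-C5 drops to a single bond, and C5-C1 rises to a double bond. The whole change reads `C1O[CH2:1][CH:5]=[C:3]1[CH3:8]>>C1O[CH:1]=[CH:5][C:3]1=[CH2:8].[H][H]`.

The forecaster reasoned that eliminations of this kind with both termini inside a ring should set the base value for the barrier. It reasoned that one terminus is exocyclic here, so that C1 and C8 should lie wider apart. Bringing H8 and H1 within bonding distance would then cost distortion, and that cost was expected to push the barrier up. The forecaster argued that the lone pair on the oxygen should weaken C1-H1 and should take a little off again. It assumed also that the kind of functional and the small basis would give a rather low value. On the look of the saddle point, the forecaster judged that the reaction should cost energy, and it inferred that the transition state should lie late. The forecaster pictured H8-H1 as substantially made there, and it pictured C8-H8 as strongly stretched.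

The data set of Grambow, Pattanaik and Green reports no path followed down from this saddle point; it checked that the motion of the imaginary mode fits the bonds that change. The saddle point and the energies at B97-D3/def2-mSVP are the set's: enthalpies in the gas phase, each side as the set optimised it, the molecules of a side together as one complex. Ours, at B3LYP-D3(BJ)/def2-SVP on the set's geometries, are the bond orders (Wiberg, IAO basis), the IAO charges and any energy named at that level.

At the saddle point the reacting atoms H1, C1, C5, C3, C8 and H8 form a ring of six atoms. The new bond comes up as the opening question. The optimised structure has an H8-H1 distance of 1.13 Å at the transition state, against an H8-H1 distance of 0.75 Å in the products' complex. On this distance, the blind forecast of 0.95 Å for H8-H1 at the transition state was 0.18 Å too short. The methyl terminus is next, with a C8-H8 distance of 1.10 Å in the reactant and a C8-H8 distance of 1.37 Å at the transition state. The forecast of 1.55 Å for C8-H8 was 0.18 Å too long. At the other terminus the calculation finds a C1-H1 distance of 1.11 Å in the reactant and a C1-H1 distance of 1.64 Å at the transition state. Setting the two breaking bonds side by side, C8-H8 at the transition state, 1.37 Å, is shorter than C1-H1, 1.64 Å, and the bond order of C8-H8 at the transition state, 0.56, is larger than that of C1-H1, 0.42.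

The carbon skeleton between the termini shows C8-C3 with a bond order of 1.31 at the transition state, C3-C5 with a bond order of 1.47 and C5-C1 with a bond order of 1.34. The charges on the two hydrogen atoms can be read at both pictures. The ring hydrogen is H1 with a charge of 0.12 e in the reactant and H1 with a charge of -0.06 e at the transition state. The methyl hydrogen is H8 with a charge of 0.14 e in the reactant and H8 with a charge of 0.05 e at the transition state.

How far has each bond changed at the saddle point? By bond order, H8-H1 has made 37% of its change in bond order, and C8-H8 has made 41% of its change in bond order. For the third bond, C1-H1 has made 55% of its change in bond order. Over all of them, the three forming and breaking bonds have made 44% of their change in bond order on average, and the analysis yields a synchronicity of 0.88 at the transition state. As to where the saddle point stands between the two sides, the blind forecast that the transition state would be late does not hold: this is a central transition state.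

The energies remain. The balance of the step is a reaction energy that comes to 19.0 kcal/mol. For the back reaction the computed value is a reverse barrier of 54.1 kcal/mol above the products' complex. In the forward direction the data set has a barrier of 73.1 kcal/mol above the reactant. Regarding this height, the blind forecast of 72.0 kcal/mol for the barrier was 1.1 kcal/mol too low, which counts as a hit.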